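The 3-furyl member is drawn as `c1cc(/[CH:9]=[CH:6]\[CH2:7][O:1][C:2]#[N:3])co1>>c1cc([C@@H:9]([N:3]=[C:2]=[O:1])[CH:6]=[CH2:7])co1`, and the isopropoxy member as `CC(C)O/[CH:9]=[CH:6]\[CH2:7][O:1][C:2]#[N:3]>>CC(C)O[C@@H:9]([CH:6]=[CH2:7])[N:3]=[C:2]=[O:1]`.

Each of the two reactions drawn here, read from left to right, is a [3,3]-sigmatropic rearrangement of an allylic cyanate or thiocyanate to an isocyanate or isothiocyanate.

Both reactions start from the same chain: an allylic cyanate in which the oxygen O1 is joined to the methylene carbon C7, C7 to C6, and C6 by a double bond to C9, while O1 also carries C2, which is triply bonded to N3. In both members the bond N3-C9 forms and the bond O1-C7 breaks in the same step, and the reacting atoms form a ring of six atoms: O1, C2, N3, C9, C6 and C7. Around that ring, C6-C9 drops to a single bond, C7-C6 rises to a double bond, C2-O1 rises to a double bond, and N3-C2 goes from a triple to a double bond. The one group that is changed stands directly on C9, an atom that gains a bond: in the 3-furyl member C9 carries a furan ring, bonded through a ring carbon that is not adjacent to the ring oxygen, and in the isopropoxy member it carries an isopropoxy group, bonded through its oxygen. Each product is an isocyanate, in which C9 bears N3, the changed group, a hydrogen and the vinyl group C6-C7.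

The kind of energy and the level stay the same throughout: electronic energy, at B3LYP-D3(BJ)/def2-SVP; at 1.0 kcal/mol or less a gap counts as too close to call; either member's barrier starts from the reactant at its lowest located minimum; both media are asked on one set of geometries, optimised in the gas phase.

In the gas phase the calculation gives 15.2 kcal/mol for the 3-furyl member and 9.3 kcal/mol for the isopropoxy member; the isopropoxy member's is the lower by 5.9 kcal/mol.

The barriers in a conductor-like polarizable continuum model of toluene are 13.8 kcal/mol for the 3-furyl member and 7.5 kcal/mol for the isopropoxy member: the isopropoxy member has the lower one, by 6.3 kcal/mol.

The barriers move by -1.4 kcal/mol for the 3-furyl member and by -1.8 kcal/mol for the isopropoxy member between the gas phase and the conductor-like model of toluene; the isopropoxy member's barrier less the 3-furyl member's makes a gap of -5.9 kcal/mol before the change and of -6.3 kcal/mol after, a move of 0.4 kcal/mol.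

Among 206 counted pairs that 148 reactions of the class form, the same change of medium moves a barrier by 0.6 kcal/mol in the median and a pair's gap by 0.4 kcal/mol, sizes without sign; eight of ten gaps move by 1.1 kcal/mol or less; 141 of the pairs have a gap that is called in the gas phase: in the conductor-like model of toluene the order is kept in 137 of these, turned round in none and too close to call in 4; the count holds this pair too.

If a further pair of this class is in question, the gap in the gas phase carries over to the conductor-like model of toluene as it is, within 1.1 kcal/mol in eight cases of ten; a barrier by itself moves by 0.6 kcal/mol in the median, more than a gap (0.4 kcal/mol) but less than twice as far; what is counted is how the change of medium carries through a pair, not the error of the continuum model.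

Here the gap moves by 0.4 kcal/mol and so lies within the 1.1 kcal/mol that eight of ten keep; the pair's order holds: the isopropoxy member has the lower barrier in the gas phase and in the conductor-like model of toluene.

How often such an estimate holds was counted on some computed cases of the class; for further cases it may hold less often.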